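What has to happen to the bonds in `CC[S:5]([CH2:8][CH3:7])=[N:9]C(=O)c1cc(F)cc(F)c1>>[CH2:7]=[CH2:8].CC[S:5][NH:9]C(=O)c1cc(F)cc(F)c1`?

H7-N9 has to form, while H7-C7 and C8-S5 have to break. The step drawn here, read from left to right, is a syn elimination of a sulfilimine over five centres, the nitrogen taking the beta hydrogen, giving an alkene and a sulfenamide. The reactant is one neutral molecule, drawn with no formal charges. Its sulfur, S5, carries two ethyl groups and is joined to N9 by a double bond. One of these ethyl groups is the reacting one: C8 is its methylene carbon, bonded to S5, and C7 is its methyl carbon, which bears H7 and two other hydrogens. The second ethyl group carries no label. N9 has two partners in the drawing, S5 and the carbonyl carbon of a benzoyl group, and it bears no hydrogen. The benzene ring of that benzoyl group has two fluorine atoms, each meta to the carbonyl carbon. The five centres are S5, C8, C7, H7 and N9, and H7 is the hydrogen that passes from C7 to N9. One molecule gives two. C7-C8 rises to a double bond in ethene, the alkene of this step, with two hydrogens on each carbon. In the sulfenamide, S5 now bears the unlabelled ethyl group and a single bond to N9, and N9 now bears the former H7 beside S5 and the carbonyl carbon.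

One level throughout, B3LYP-D3(BJ)/def2-SVP, geometries and harmonic frequencies included; 298.15 K, an ideal gas at 1 atm; in this class one molecule passes through the saddle point; each barrier is taken from the reactant at its lowest located minimum. From electronic to Gibbs free energy a barrier adds three changes: zero-point energy, thermal enthalpy, and entropy times minus the temperature. This step's correction, -3.6 kcal/mol, is the barrier in free energy, 22.5 kcal/mol, less the electronic barrier, 26.1 kcal/mol. Four in five of 95 counted steps of the class show a correction from -4.2 kcal/mol to -3.1 kcal/mol, median -3.6 kcal/mol; this step's correction lies inside that range. Once 3.6 kcal/mol was taken off, the electronic barrier came within the margin, 0.6 kcal/mol, of the barrier in free energy in at least four of five counted steps; estimate a further step likewise. 26.1 kcal/mol less 3.6 kcal/mol leaves 22.5 kcal/mol; computed: 22.5 kcal/mol; the gap, 0.0 kcal/mol, lies inside the margin. On the same geometries the more reliable ωB97M-V/def2-TZVP gives this step an electronic barrier of 37.4 kcal/mol.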